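The bonds to be made in `C/[N+:5]([CH2-:8])=[CH:4]/[C:2](C)=O.C[CH:6]=[CH2:9]>>C[N:5]1[CH2:8][C@@H:6](C)[CH2:9][C@@H:4]1[C:2](C)=O` are C4-C9 and C8-C6, and no bond is drawn as broken. The step drawn here, read from left to right, is a 1,3-dipolar cycloaddition of an azomethine ylide to an alkene. The ylide has N5 at its centre, carrying the formal positive charge and a methyl group. N5 is joined by a single bond to the methylene end C8, which carries the formal negative charge, and by a double bond to C4. C4 bears one hydrogen and an acetyl group, attached through the carbonyl carbon C2. The alkene is propene: C9 is its unsubstituted methylene end, and C6 bears the methyl group and one hydrogen. The methylene end of the ylide bonds to the methyl-bearing carbon of the alkene, and the acetyl-bearing carbon of the ylide bonds to the methylene end of the alkene. C9-C6 drops to a single bond, and the double bond at N5 becomes single, leaving the nitrogen neutral. The product `C[C:2](=O)[C@H:4]1[CH2:9][C@H:6](C)[CH2:8][N:5]1C` contains a new five-membered ring of N5, C8, C6, C9 and C4, with the acetyl group on C4 and the methyl group on C6. Both barriers are electronic energies in the gas phase, counted from the separated molecules, on geometries from B3LYP-D3(BJ)/def2-SVP. The transition state computed for this step is the endo one; the exo one lies lower in energy. At B3LYP-D3(BJ)/def2-SVP this step's barrier is 3.5 kcal/mol, at B3LYP-D3(BJ)/def2-TZVP 6.9 kcal/mol: a move by +3.4 kcal/mol. The moves of 170 steps computed alike in its class have the median +3.6 kcal/mol; eight of ten are found in the span from +2.7 kcal/mol to +4.7 kcal/mol: this step lies inside that span. Take what B3LYP-D3(BJ)/def2-SVP gives for the barrier of a next step computed alike, add the class's median, and the result estimates the B3LYP-D3(BJ)/def2-TZVP barrier within an allowance of 1.1 kcal/mol: for eight of ten or more of the counted steps the allowance was enough. This step itself: 3.5 kcal/mol at B3LYP-D3(BJ)/def2-SVP against 6.9 kcal/mol at B3LYP-D3(BJ)/def2-TZVP, 3.4 kcal/mol apart; with the median added 7.1 kcal/mol, 0.2 kcal/mol apart: within the allowance. This step is one of the 170 steps counted.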